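`C[C:3]1=[C:5](F)[CH2:9][C:7](=O)[O:2][CH2:4]1>>C[C:3]([C:5](F)=[CH2:9])=[CH2:4].O=[C:7]=[O:2]`

`CC(C)(C)[C:5]1=[C:3](C)[CH2:4][O:2][C:7](=O)[CH2:9]1>>CC(C)(C)[C:5]([C:3](C)=[CH2:4])=[CH2:9].O=[C:7]=[O:2]`

Taken from left to right as drawn, the one reaction is a retro-hetero-Diels-Alder loss of carbon dioxide from a 3,6-dihydro-2-pyranone to a diene and so is the other.

The fluoro member and the tert-butyl member share one ring and one set of bond changes. Each left-hand side is a single molecule, a six-membered ring that contains an ester group. The ring runs C3, C5, C9, C7, O2, C4, with a double bond between C3 and C5, a carbonyl oxygen on C7 and a methyl group on C3. Each right-hand side holds two molecules: carbon dioxide, built from C7, O2 and the carbonyl oxygen, and an open-chain diene with C4 and C9 as its methylene ends. Two bonds break, C9-C7 and C4-O2. C9-C5 rises to a double bond, C3-C4 rises to a double bond, and O2-C7 rises to a double bond, while C5-C3 drops to a single bond. The one group that is changed is the substituent on C5: a fluorine atom in the fluoro member, a tert-butyl group in the tert-butyl member. It stands on C5 on both sides, on an atom whose bonds to C3 and C9 change. C5 belongs to neither broken bond: it is next to C9, an end of C9-C7, and two bonds away from C4, an end of C4-O2.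

Right-hand side less left-hand side, taken between the separate, relaxed molecules of the two sides: that is either member's reaction energy; reactants and products keep their gas-phase structures, and the solvent model is applied to these in a single-point calculation; the level B3LYP-D3(BJ)/def2-SVP and electronic energy are common to the four reaction energies; reaction energies are ranked with their signs, the more negative being the lower, and not ranked at 1.0 kcal/mol or less apart. For the reaction energy in the gas phase the calculation returns 1.7 kcal/mol for the fluoro member and 3.2 kcal/mol for the tert-butyl member; the two differ by 1.5 kcal/mol, with the fluoro member the lower. The reaction energies in a conductor-like polarizable continuum model of acetonitrile are 5.0 kcal/mol (the fluoro member) and 7.4 kcal/mol (the tert-butyl member); the fluoro member's reaction energy is the lower of the two, by 2.4 kcal/mol. Run the tert-butyl member's reaction forwards and the fluoro member's backwards, on paper: the energy of that exchange is the tert-butyl member's reaction energy less the fluoro member's. The fluoro member's reaction energy shifts by +3.3 kcal/mol between the gas phase and the conductor-like model of acetonitrile; the tert-butyl member's shifts by +4.2 kcal/mol; the difference was +1.5 kcal/mol and becomes +2.4 kcal/mol: a change of 0.9 kcal/mol. From 247 reactions of this class 300 pairs were formed and counted: signs aside, the median is 3.2 kcal/mol for a reaction energy's shift and 0.5 kcal/mol for a difference's change, and 1.0 kcal/mol bounds the change in eight pairs out of ten; a lower member can be named in the gas phase in 215 pairs: in the conductor-like model of acetonitrile the same member is lower in 198, the other in 1, and the call is too close in 16; that count includes this pair. If a further pair from the class is to be judged, no correction is applied: the difference in the gas phase is taken over in the conductor-like model of acetonitrile, and eight times out of ten that misses by 1.0 kcal/mol or less; the lower member stays the lower in 198 of 215 pairs that can be ranked; one reaction energy alone shifts by 3.2 kcal/mol in the median, at least double the 0.5 kcal/mol of a difference; what is measured is the change of medium, not the error of the continuum model. Carried over unchanged, this pair's difference would be off by 0.9 kcal/mol, within the 1.0 kcal/mol allowed; in the gas phase as in the conductor-like model of acetonitrile, the lower reaction energy belongs to the fluoro member.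

How often such an estimate holds was counted on some computed cases of the class; for further cases it may hold less often.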